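In `CC(C)[C:2](=[O:1])[CH:7]=[C:10]=[O:5].C[C:8]#[CH:9]>>CC(C)[c:2]1[o:1][c:8](C)[cH:9][c:10](=[O:5])[cH:7]1`, an isopropyl group sits on the carbonyl carbon C2 and a methyl group sits on the alkyne carbon C8, while the other alkyne carbon, C9, bears a hydrogen.

The step drawn here, read from left to right, is a [4+2] cycloaddition of an alpha-oxoketene with an alkyne to a 4H-pyran-4-one.

The alpha-oxoketene `CC(C)[C:2](=[O:1])[CH:7]=[C:10]=[O:5]` holds O1, C2, C7 and C10 in one chain: O1 is double-bonded to C2, C2 is single-bonded to C7, which carries a hydrogen, and C7 is double-bonded to C10, which is also double-bonded to O5. The alkyne `[CH:9]#[C:8]C` brings the triple bond C8-C9. Two bonds form: O1-C8 joins the carbonyl oxygen to the methyl-bearing alkyne carbon, and C10-C9 joins the ketene carbon to the hydrogen-bearing alkyne carbon. O1-C2 drops to a single bond, C7-C10 drops to a single bond, and C2-C7 rises to a double bond. C8-C9 is a double bond in the product `C[c:8]1[cH:9][c:10](=[O:5])[cH:7][c:2](C(C)C)[o:1]1`. This product holds a six-membered ring of five carbons and one oxygen, and O5 stands on C10 as the carbonyl oxygen.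

The barriers told here are electronic energies, all at B3LYP-D3(BJ)/def2-SVP; no structure was relaxed in a solvent model: each such model acts on the gas-phase geometries as they are; each barrier stands above the separated molecules. This step's barrier stands at 13.1 kcal/mol in the gas phase and at 14.6 kcal/mol in a conductor-like polarizable continuum model of toluene: the change of medium shifts the barrier by +1.5 kcal/mol. With 277 steps of this class counted, the same change of medium shifts the barrier by +1.4 kcal/mol in the median, and by +0.8 kcal/mol to +1.8 kcal/mol in eight of ten; this step is one of the counted; it lies within that span. As for a further step of this class, the barrier in the conductor-like model of toluene is estimated as the one in the gas phase plus 1.4 kcal/mol; the margin that goes with the estimate is 0.6 kcal/mol, the farthest that the span runs from its median; the margin is on the shift alone, not on how true the continuum model is. With this step's own numbers the rule reads 13.1 kcal/mol plus 1.4 kcal/mol, or 14.5 kcal/mol; the barrier computed in the conductor-like model of toluene is 14.6 kcal/mol, so that 0.1 kcal/mol lies between the two, inside the margin; with nothing added the gap would be 1.5 kcal/mol. This step's gas-phase barrier is better taken from ωB97M-V/def2-TZVP, which on the same geometries gives 20.4 kcal/mol.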